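Two partners stand on the left of this reaction and one product on the right: `CC(=O)[C:1]#[N+:3][S-:5].Fc1cccc([CH:6]=[O:2])c1>>CC(=O)[C:1]1=[N:3][S:5][O:2][C@H:6]1c1cccc(F)c1`. An acetyl group sits on C1, which is joined by a triple bond to N3. N3 carries a formal positive charge, and S5, at the end of that chain, a formal negative charge. C6 is the carbon of an aldehyde group: it bears one hydrogen, a phenyl ring with fluorine in the meta position, and a double bond to O2.

Which bonds must change? C1-C6 and S5-O2 are new bonds in the product. C6-O2 drops to a single bond, and C1-N3, triple on the left, is drawn double on the right. The product holds a five-membered ring of two carbons, one nitrogen, one sulfur and one oxygen. As drawn, from left to right, this step is a 1,3-dipolar cycloaddition of a nitrile sulfide to a carbonyl group. This way round is one of two ways in which these two partners could add; calculation alone does not settle which way such partners take in an experiment.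

How high is the barrier on the way to that ring? The saddle point and the minima on both sides were optimised at B3LYP-D3(BJ)/def2-SVP, and every other level below is a single point on those structures. Unless the sentence names something else, read every energy as electronic energy at B3LYP-D3(BJ)/def2-SVP in the gas phase and every barrier as measured from the separated molecules. The calculation gives a 9.9 kcal/mol barrier at B3LYP-D3(BJ)/def2-SVP in the gas phase, in electronic energy, above the separated molecules. For the step from left to right, it gives a -17.5 kcal/mol reaction energy at B3LYP-D3(BJ)/def2-SVP in the gas phase, in electronic energy, between the separate, relaxed molecules of the two sides.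

What comes out when those structures go to B3LYP/6-31G(d)? On those geometries the result is a 19.0 kcal/mol barrier at B3LYP/6-31G(d)//B3LYP-D3(BJ)/def2-SVP in the gas phase, in electronic energy, above the separated molecules. Across the whole step stands a -9.8 kcal/mol reaction energy at B3LYP/6-31G(d)//B3LYP-D3(BJ)/def2-SVP in the gas phase, in electronic energy, between the separate, relaxed molecules of the two sides. From B3LYP-D3(BJ)/def2-SVP to B3LYP/6-31G(d)//B3LYP-D3(BJ)/def2-SVP the barrier, counted from the separated molecules, rises by 9.1 kcal/mol; both barriers are in electronic energy in the gas phase.

Next comes a different functional, taken with one basis set and then with another. What does PBE0-D3(BJ)/def2-SVP make of the saddle point? Here the calculation yields an 8.2 kcal/mol barrier at PBE0-D3(BJ)/def2-SVP//B3LYP-D3(BJ)/def2-SVP in the gas phase, in electronic energy, above the separated molecules. The step as a whole carries a -24.7 kcal/mol reaction energy at PBE0-D3(BJ)/def2-SVP//B3LYP-D3(BJ)/def2-SVP in the gas phase, in electronic energy, between the separate, relaxed molecules of the two sides. From B3LYP-D3(BJ)/def2-SVP to PBE0-D3(BJ)/def2-SVP//B3LYP-D3(BJ)/def2-SVP the barrier, counted from the separated molecules, falls by 1.7 kcal/mol; both barriers are in electronic energy in the gas phase.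

And with the basis set of PBE0-D3(BJ)/def2-TZVP? The saddle point now stands at a 10.4 kcal/mol barrier at PBE0-D3(BJ)/def2-TZVP//B3LYP-D3(BJ)/def2-SVP in the gas phase, in electronic energy, above the separated molecules. The step as a whole carries a -27.3 kcal/mol reaction energy at PBE0-D3(BJ)/def2-TZVP//B3LYP-D3(BJ)/def2-SVP in the gas phase, in electronic energy, between the separate, relaxed molecules of the two sides. From B3LYP-D3(BJ)/def2-SVP to PBE0-D3(BJ)/def2-TZVP//B3LYP-D3(BJ)/def2-SVP the barrier, counted from the separated molecules, moves by 0.5 kcal/mol: the two values count as about the same; both barriers are in electronic energy in the gas phase.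

One further functional remains, and what does ωB97M-V/def2-TZVP give for these structures? On the same geometries the calculation yields a 14.2 kcal/mol barrier at ωB97M-V/def2-TZVP//B3LYP-D3(BJ)/def2-SVP in the gas phase, in electronic energy, above the separated molecules. Across the whole step stands a -30.0 kcal/mol reaction energy at ωB97M-V/def2-TZVP//B3LYP-D3(BJ)/def2-SVP in the gas phase, in electronic energy, between the separate, relaxed molecules of the two sides. From B3LYP-D3(BJ)/def2-SVP to ωB97M-V/def2-TZVP//B3LYP-D3(BJ)/def2-SVP the barrier, counted from the separated molecules, rises by 4.3 kcal/mol; both barriers are in electronic energy in the gas phase.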